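Let us start at the reactant end of the path, with every bond still as drawn. You have `O([O-:9])[NH+:4]=[CH2:6]`, an open chain. Read it atom by atom. The methylene carbon C6 is double-bonded to N4, and N4 carries a hydrogen and a formal positive charge. N4 is also bonded to an oxygen, and that oxygen is bonded to the terminal oxygen O9, which carries the formal negative charge. So the two ends of the chain are C6 and O9, and the two formal charges sit on N4 and O9.

Now look at the product, `O1[O:9][CH2:6][NH:4]1`. What has happened? The chain has become a ring of four atoms, made of one carbon, one nitrogen and two oxygens, and the formal charges are gone. Only one new bond is needed for that. C6-O9 forms. Beside it, C6-N4 drops to a single bond. The whole reaction is `O([O-:9])[NH+:4]=[CH2:6]>>O1[O:9][CH2:6][NH:4]1`.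

That leaves you with things the drawing cannot tell you. How high is the climb? Where on the way does the top lie? How long is the new bond there, and how much of a bond is it? And what does the molecule look like at the far end of the path?

Two conventions come in here. For the energies, what follows is electronic energy at B3LYP-D3(BJ)/def2-SVP in the gas phase wherever nothing else is named, with each barrier counted from the minimum at the reactant end of the path. For the bonding, the bond orders are of Wiberg's kind, in the IAO basis.

Does the change happen in one go or in portions? In the calculation, along the path the bonds change in one stage.

Keep your eye on the distance between the methylene carbon and the terminal oxygen, and walk up to the top of the profile. Where is it? The transition state lies at 42% of the stretch of the path in which the bonds change. Look at the two chain ends there: at 42% of the stretch of the path in which the bonds change the electronic energy at B3LYP-D3(BJ)/def2-SVP in the gas phase is 27.6 kcal/mol above the minimum at the reactant end of the path, with C6-O9 at 2.02 Å (bond order 0.50). How do you classify such a saddle point? Judged by how far the bond changes have come, the transition state is early. And where does the new bond reach its midpoint? C6-O9 is half changed at 50% of the stretch of the path in which the bonds change.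

So what is the price of closing the ring? The geometry's own level yields a barrier in electronic energy above the minimum at the reactant end of the path at B3LYP-D3(BJ)/def2-SVP in the gas phase that comes to 27.6 kcal/mol. A second energy evaluation on the same geometries returns a barrier in electronic energy above the minimum at the reactant end of the path at ωB97M-V/def2-TZVP//B3LYP-D3(BJ)/def2-SVP in the gas phase that comes to 24.7 kcal/mol.

Now go over the top and follow the path to its product end. The thing to watch is still the same pair of atoms, and the question is what the ring bond and the energy look like when the change is all but over. The computed path says that at 97% of the stretch of the path in which the bonds change the electronic energy at B3LYP-D3(BJ)/def2-SVP in the gas phase is 1.3 kcal/mol below the minimum at the reactant end of the path, with C6-O9 at 1.60 Å (bond order 0.90).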